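Two bonds have to be made in `N#CC[C:3]#[N+:6][S-:7].CO[C@H](C)[CH:9]=[O:1]>>CO[C@H](C)[C@@H:9]1[C:3](CC#N)=[N:6][S:7][O:1]1`: C3-C9 and S7-O1. The drawing marks no bond as broken outright. Read the left-hand partner from its sulfur end: S7 carries a formal negative charge and sits on N6, N6 carries a formal positive charge and is triple bonded to C3, and C3 carries a methylene group bearing a cyano group. The other partner is an aldehyde: C9 bears one hydrogen and is double bonded to O1, and its neighbour is a stereocentre with a methoxy group and a methyl group on it.

Each new bond joins an atom of one partner to an atom of the other. On the right-hand side of the arrow stands a five-membered ring. Going round it, C9 is joined to C3, C3 to N6, N6 to S7, S7 to O1, and O1 back to C9. Both new bonds belong to that ring, and so do C3-N6 and C9-O1. C9-O1 drops to a single bond. C3-N6 is drawn triple on the left and double on the right. The cyano group and the methoxy group stand outside the ring as drawn.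

As drawn, from left to right, this step is a 1,3-dipolar cycloaddition of a nitrile sulfide to a carbonyl group. This way round is computed here as a rival to the other one; whether partners of these two kinds take it in an experiment is not said here.

Anyone wanting this ring needs a few plain answers from the calculation, on the height of the climb and on where its top stands. For the numbers in this text, what follows is electronic energy at B3LYP-D3(BJ)/def2-SVP in the gas phase wherever nothing else is named, with each barrier counted from the complex of the two partners. As for the bonds, by bond order is meant the Wiberg bond order in the IAO basis, by charge the IAO charge.

Where does the transition state lie? The transition state lies at 46% of the stretch of the path in which the bonds change. Look there at C3 and C9, and at S7 and O1. At 46% of the stretch of the path in which the bonds change the electronic energy at B3LYP-D3(BJ)/def2-SVP in the gas phase is 15.8 kcal/mol above the complex of the two partners, with C3-C9 at 2.00 Å (bond order 0.42), S7-O1 at 2.48 Å (0.26).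

How far have the bond changes come at that point? Judged by how far the bond changes have come at the transition state, 37% on average (under 40% early, over 60% late), the transition state is early; the per cent of the stretch says where it lies on the way, which is another measure.

How high is the barrier? The calculation gives a 15.8 kcal/mol barrier in electronic energy above the complex of the two partners at B3LYP-D3(BJ)/def2-SVP in the gas phase. Beside it stands an 18.0 kcal/mol barrier in electronic energy above the complex of the two partners at ωB97M-V/def2-TZVP//B3LYP-D3(BJ)/def2-SVP in the gas phase.

As for the shape of the path, along the path the bonds change in one stage. The final point of the stretch comes next. The atoms to watch are again C3, C9, S7 and O1. At 100% of the stretch of the path in which the bonds change the electronic energy at B3LYP-D3(BJ)/def2-SVP in the gas phase is 9.4 kcal/mol below the complex of the two partners, with C3-C9 at 1.54 Å (bond order 0.95), S7-O1 at 1.90 Å (0.77). At 100% of that stretch the path is not yet at its end: the energy there lies 5.9 kcal/mol above the minimum at the product end of the path. The calculation arrives at a reaction energy in electronic energy between the minima at the two ends of the path at B3LYP-D3(BJ)/def2-SVP in the gas phase that comes to -15.3 kcal/mol. On the same geometries the more reliable ωB97M-V/def2-TZVP gives this step a reaction energy of -28.5 kcal/mol.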